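What the forecaster could see was the drawing of the reaction, with the bonds that change marked: `c1(OCc2ccc(OC)cc2)n[c:6](nc(N)n1)[Cl:4].c1ccc[c:8](c1)[O-:7]>>c1cccc[c:8]1[O:7][c:6]1nc(nc(n1)N)OCc1ccc(OC)cc1.[Cl-:4]`. What it could not see was any number of the calculation.

The substrate holds a six-membered ring with three nitrogens. In that ring C6 bears Cl4 and has a nitrogen on each side. In the phenoxide, O7 carries the negative charge and is bonded to C8. As drawn, C6-O7 forms and C6-Cl4 breaks. What happens here is an attack of an anionic nucleophile on a halogen-bearing aromatic carbon.

How high should the barrier be? The forecaster reasoned that the two nitrogens beside C6 could hold the incoming negative charge. It expected the amino and benzyloxy groups to donate electrons into the ring, so that carbon should be less eager for attack. The forecaster reasoned that phenoxide was a soft and weakly basic nucleophile, so the addition should gain less than with a hard alkoxide. The forecaster pictured the phenoxide bound to the substrate in the gas phase. Part of that binding would be lost at the transition state, and that loss should raise the barrier. It reasoned that delocalised charge and a strongly downhill step should hold the barrier down.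

What should the transition state look like? The forecaster expected both changing bonds to be partly developed there. The new carbon-oxygen bond should be clearly longer than a finished aryl ether bond. The forecaster reasoned that the ring would take up much of the charge, and that chloride should leave only after oxygen had substantially bonded. That should leave C6-Cl4 clearly stretched.

Now the energies. Both energies and geometries were taken from OrbMol v2 (a neural network potential). Energies are gas-phase electronic energy, measured from the two partners' complex. For this step the computation yields a barrier of 12.1 kcal/mol. The blind guess of 14.0 kcal/mol for the barrier lies 1.9 kcal/mol over the calculated value. The step as drawn comes to a -27.9 kcal/mol reaction energy, from the first minimum to the last, with the products together as one complex. Just one starting arrangement and conformer of the partners was followed.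

How far have the bonds changed at the saddle point? GFN2-xTB supplied both the charges and the Wiberg bond orders. The computed structure has a C6-O7 bond order of 0.35 at the saddle, a C6-Cl4 bond order of 0.92 and a C8-O7 bond order of 1.25.

And the lengths? For the new bond, the optimised product has C6-O7 of length 1.34 Å at the path's product end. Next comes C6-O7 measuring 1.95 Å at the transition state. The guess of 1.90 Å for C6-O7 is 0.05 Å shorter than the calculated value.

For the bond to chlorine, the optimised reactant has C6-Cl4 at 1.75 Å at the reactant end of the path. Beside that stands C6-Cl4 measuring 1.77 Å in the transition state. The forecast of 2.05 Å for C6-Cl4 is 0.28 Å longer than the calculated value. The potential aims to copy ωB97M-V in def2-TZVPD. To agree with DFT on similar steps, the energy of the saddle point was lowered by three tenths of a kcal/mol.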